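`C[Si:1](C)(C)[N:8](c1ccccc1)[CH:4]=[O:2]`

On the left, N8 carries three groups: a trimethylsilyl group through Si1, a phenyl ring, and the formyl carbon C4: `C[Si:1](C)(C)[N:8](c1ccccc1)[CH:4]=[O:2]>>C[Si:1](C)(C)[O:2]/[CH:4]=[N:8]/c1ccccc1`. As drawn, from left to right, this step is a 1,3-shift of a silyl group from nitrogen to oxygen.

Now the reactant, atom by atom. Si1 holds its three methyl groups plus N8, four bonds in all, and those methyl groups stay on it through the step. N8 has no hydrogen; its three bonds go to Si1, C4 and the ipso carbon of the phenyl ring. C4 bears one hydrogen, a single bond to N8 and a double bond to O2. O2 is bonded to C4 alone. It is one end of a three-atom chain, N8, C4, O2, whose other end, N8, holds the silicon. The molecule is neutral, and neither side shows a formal charge. The one ring on either side is the six-membered phenyl ring, which sits on N8 throughout, and none of its bonds changes.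

Four bonds change. Si1-N8 breaks and Si1-O2 forms, while C4 keeps its hydrogen. N8-C4 rises to a double bond, and C4-O2 drops to a single bond. In the product, O2 bears the trimethylsilyl group, N8 bears only the phenyl ring beside its new double bond to C4, and the drawing places O2 and the phenyl ring on opposite sides of that double bond.

The geometries come from B3LYP-D3(BJ)/def2-SVP; the barriers, electronic energies in the gas phase, count from the reactant at its lowest located minimum. 18.9 kcal/mol at B3LYP/def2-SVP, 20.2 kcal/mol at B3LYP-D3(BJ)/def2-SVP: this step's barrier moves by +1.3 kcal/mol between the two. Of its class 92 steps are computed alike: for them that move has a median of +1.0 kcal/mol, and eight of ten lie between +0.5 kcal/mol and +1.4 kcal/mol: this step lies inside that span. What to allow for on a next step of this class computed alike: 0.5 kcal/mol around the barrier at B3LYP/def2-SVP with the class's median added, as in eight of ten or more of these steps. This step's own sum, 19.9 kcal/mol, misses its barrier at B3LYP-D3(BJ)/def2-SVP by 0.3 kcal/mol: within the allowance; with nothing added the two barriers lie 1.3 kcal/mol apart; this step is one of the 92 steps counted.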